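How high is the barrier of this step, and how does that figure depend on the kind of energy and on the starting point of the count?

The reaction as drawn is `C[CH:4]=[N+:2]=[N-:9].C[C:5]#[C:3]C=O>>C[C@@H:4]1[N:2]=[N:9][C:3](C=O)=[C:5]1C`. C4 carries a methyl group and a hydrogen and is joined to N2, the middle nitrogen of the diazo group, and N9 is the terminal nitrogen. C3 carries the formyl group and C5 a methyl group; these two are the carbons of the triple bond. As drawn, from left to right, this step is a 1,3-dipolar cycloaddition of a diazo compound to an alkyne. Two bonds form, C4-C5 and N9-C3, and the product holds a ring of five atoms.

From the structures one would expect C4 to act as a nucleophile, and the methyl group on it should raise the filled orbital further. The forecaster reasoned that the aldehyde would make C5 the electrophilic site, and it reasoned that this match should give a barrier lower than for an unactivated alkyne. The methyl group on C5 should give back some of that gain. The forecaster expected an exothermic step, since pi bonds would be traded for sigma bonds. It reasoned that the weak bonding of the diazo unit would give way to a stable nitrogen-nitrogen double bond, and it thought that conjugation of the formyl group with the ring would add stabilisation.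

Unless something else is named, barriers are counted from the separated molecules and given in electronic energy, in the gas phase, at ωB97M-V/def2-TZVP//B3LYP-D3(BJ)/def2-SVP. The calculation places the saddle point at a barrier of 11.1 kcal/mol above the separated molecules, in electronic energy at ωB97M-V/def2-TZVP//B3LYP-D3(BJ)/def2-SVP in the gas phase. The blind forecast of 12.0 kcal/mol for the barrier in electronic energy above the separated molecules at ωB97M-V/def2-TZVP//B3LYP-D3(BJ)/def2-SVP in the gas phase came out 0.9 kcal/mol too high, which counts as a hit.

This is the bare electronic figure, and the other kinds of energy come next. Zero-point energy is the vibrational energy that a molecule keeps even in its lowest state. With that term the step has a barrier of 12.8 kcal/mol above the separated molecules, in electronic energy with zero-point energy at ωB97M-V/def2-TZVP//B3LYP-D3(BJ)/def2-SVP in the gas phase. Enthalpy brings a barrier of 11.9 kcal/mol above the separated molecules, in enthalpy at ωB97M-V/def2-TZVP//B3LYP-D3(BJ)/def2-SVP in the gas phase. The harmonic treatment of free energy brings a barrier of 26.2 kcal/mol above the separated molecules, in free energy (harmonic, 1 atm) at ωB97M-V/def2-TZVP//B3LYP-D3(BJ)/def2-SVP in the gas phase. The treatment of the low modes leads to a barrier of 25.8 kcal/mol above the separated molecules, in free energy (low modes after Grimme, 1 atm) at ωB97M-V/def2-TZVP//B3LYP-D3(BJ)/def2-SVP in the gas phase. The standard state comes last, and with the low modes treated it leads to a barrier of 23.9 kcal/mol above the separated molecules, in free energy (low modes after Grimme, 1 M) at ωB97M-V/def2-TZVP//B3LYP-D3(BJ)/def2-SVP in the gas phase. The harmonic counterpart stands at a barrier of 24.3 kcal/mol above the separated molecules, in free energy (harmonic, 1 M) at ωB97M-V/def2-TZVP//B3LYP-D3(BJ)/def2-SVP in the gas phase.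

Now the starting point of the count. The two partners form a complex at the reactant end of the path, and that minimum is a starting point of its own. Counted from there, the step has a barrier of 14.4 kcal/mol above the complex of the two partners, in electronic energy at ωB97M-V/def2-TZVP//B3LYP-D3(BJ)/def2-SVP in the gas phase. The same zero with the low modes treated brings a barrier of 17.1 kcal/mol above the complex of the two partners, in free energy (low modes after Grimme, 1 atm) at ωB97M-V/def2-TZVP//B3LYP-D3(BJ)/def2-SVP in the gas phase. Counted from the complex of the two partners the barrier in electronic energy at B3LYP-D3(BJ)/def2-SVP in the gas phase is 4.6 kcal/mol higher than counted from the separated molecules. One caution: in a basis of this size each partner borrows the other's basis functions once the two are close, which lowers the complex and the transition state by a few kcal/mol against the separated molecules (basis-set superposition).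

The path shows a reaction energy of -54.6 kcal/mol between the minima at the two ends of the path, in electronic energy at ωB97M-V/def2-TZVP//B3LYP-D3(BJ)/def2-SVP in the gas phase. The geometry level shows a reaction energy of -49.8 kcal/mol between the minima at the two ends of the path, in electronic energy at B3LYP-D3(BJ)/def2-SVP in the gas phase. The calculation finds a reaction energy of -61.4 kcal/mol between the separate, relaxed molecules of the two sides, in electronic energy at ωB97M-V/def2-TZVP//B3LYP-D3(BJ)/def2-SVP in the gas phase. The blind forecast of -45.0 kcal/mol for the reaction energy in electronic energy between the separate, relaxed molecules of the two sides at ωB97M-V/def2-TZVP//B3LYP-D3(BJ)/def2-SVP in the gas phase came out 16.4 kcal/mol too high.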